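`Cc1cc(O[Si](C)(C)C)c[c:5]([N:1]=[N+:4]=[N-:7])[n:9]1`

One bond has to be made, N9-N7, and as drawn none has to be broken. The whole change, with the reacting atoms labelled, is `Cc1cc(O[Si](C)(C)C)c[c:5]([N:1]=[N+:4]=[N-:7])[n:9]1>>Cc1cc(O[Si](C)(C)C)c[c:5]2[n:1][n:4][n:7][n:9]12`.

As drawn, from left to right, this step is an azide-tetrazole ring closure.

What do the labels mark in the reactant? The reactant is `Cc1cc(O[Si](C)(C)C)c[c:5]([N:1]=[N+:4]=[N-:7])[n:9]1`. Its ring is six-membered and holds one nitrogen. That nitrogen is N9, and its two ring neighbours are C5 and the carbon that bears the methyl group. The ring carbon opposite N9 carries the trimethylsilyloxy group, whose silicon holds three methyl groups. C5 bears a chain of three nitrogens, N1, N4 and N7. C5-N1 is drawn as a single bond and joins this chain to the ring. The chain itself is drawn with two double bonds, and N4-N7 is one of them. As drawn, N4 has a positive formal charge and N7 a negative one.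

What does the new bond build? The product has a five-membered ring of one carbon and four nitrogens, and this ring shares an edge with the six-membered ring. The atoms of the new ring are C5, N1, N4, N7 and N9. The methyl group and the trimethylsilyloxy group are drawn alike on both sides.

The drawings say nothing about the path between these two structures, so the calculation has to be followed along it. In what comes, unless something else is named, barriers are counted from the minimum at the reactant end of the path and given in electronic energy, in the gas phase, at B3LYP-D3(BJ)/def2-SVP. For the new bond, bond orders are Wiberg bond orders in the IAO basis. The path runs in one stage.

How far apart do N7 and N9 stand near the start of the stretch? Once 1% of the stretch of the path in which the bonds change lies behind, the electronic energy at B3LYP-D3(BJ)/def2-SVP in the gas phase has come to 13.2 kcal/mol above the minimum at the reactant end of the path; N9-N7 measures 2.48 Å (bond order 0.08).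

Where does the transition state lie? The transition state is reached at 46% of the stretch of the path in which the bonds change.

And what does N9-N7 measure there? Once 46% of the stretch of the path in which the bonds change lies behind, the electronic energy at B3LYP-D3(BJ)/def2-SVP in the gas phase has come to 19.2 kcal/mol above the minimum at the reactant end of the path; N9-N7 measures 2.01 Å (bond order 0.42).

How far has the bond change come at that point? Judged by how far the bond change has come at the transition state, 35% (under 40% early, over 60% late), the transition state is early; the per cent of the stretch says where it lies on the way, which is another measure.

How high is the barrier? The calculation finds a barrier that comes to 19.2 kcal/mol above the minimum at the reactant end of the path, in electronic energy at B3LYP-D3(BJ)/def2-SVP in the gas phase. Beside it stands a barrier that comes to 19.2 kcal/mol above the minimum at the reactant end of the path, in electronic energy at ωB97M-V/def2-TZVP//B3LYP-D3(BJ)/def2-SVP in the gas phase.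

What has become of N9-N7 on the other side of the transition state? Once 77% of the stretch of the path in which the bonds change lies behind, the electronic energy at B3LYP-D3(BJ)/def2-SVP in the gas phase has come to 13.8 kcal/mol above the minimum at the reactant end of the path; N9-N7 measures 1.67 Å (bond order 0.82).

The path goes on beyond the point at 77% of that stretch: the energy there is still 14.3 kcal/mol above the minimum at the product end of the path. The calculation gives a reaction energy that comes to -0.5 kcal/mol between the minima at the two ends of the path, in electronic energy at B3LYP-D3(BJ)/def2-SVP in the gas phase.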